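`[H]/[N:7]=[NH+:5]/[CH-:2]O.N[C:8]#[CH:6]`

Two bonds have to be made: C2-C6 forms between the carbon of one partner that bears the hydroxyl group and the terminal carbon of the alkyne, and N7-C8 forms between the terminal nitrogen of that partner and the alkyne carbon that bears the amino group. The three-atom partner is `[H]/[N:7]=[NH+:5]/[CH-:2]O`, a chain in which C2 carries a formal negative charge, the central N5 a formal positive charge, and N7 is drawn with a double bond to N5. The alkyne is `N[C:8]#[CH:6]`, with the amino group on C8 and a hydrogen on C6. The product is `N[C:8]1=[CH:6][CH:2](O)[NH:5][NH:7]1`. In it C2, N5 and N7 of the chain and C6 and C8 of the alkyne make up a five-membered ring; every formal charge is gone, the double bond N5-N7 drops to a single bond, and the triple bond C8-C6 drops to a double bond. No bond is drawn as broken.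

The structures leave several things open. Where on the path does the transition state lie? How long are the two new bonds there, and how high is the energy? Do the two ring-closing bonds change one by one or side by side?

Two conventions are needed for the walk along the path. On the energies, what follows is electronic energy at B3LYP-D3(BJ)/def2-SVP in the gas phase wherever nothing else is named, with each barrier counted from the complex of the two partners. On the electronic quantities, charges are IAO charges and bond orders are Wiberg bond orders in the IAO basis.

The place to look at is the pair of contacts that close the ring of five reacting atoms, one between two carbons and one between nitrogen and carbon. The calculation finds that at 28% of the stretch of the path in which the bonds change the electronic energy at B3LYP-D3(BJ)/def2-SVP in the gas phase is 13.4 kcal/mol above the complex of the two partners, with C2-C6 at 2.36 Å (bond order 0.22), N7-C8 at 2.30 Å (0.24). This point is the saddle point of the step: the transition state lies at 28% of the stretch of the path in which the bonds change. The climb to it is a barrier in electronic energy above the complex of the two partners at B3LYP-D3(BJ)/def2-SVP in the gas phase that comes to 13.4 kcal/mol. A single-point energy on the same geometry gives a barrier in electronic energy above the complex of the two partners at ωB97M-V/def2-TZVP//B3LYP-D3(BJ)/def2-SVP in the gas phase that comes to 12.8 kcal/mol.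

How do the two contacts stand relative to each other at this geometry? By their computed bond orders, N7-C8 and C2-C6 are about equally far along at the transition state. The same question can be put for the whole path, and there along the path C2-C6 and N7-C8 change together.

What remains is the product end, where the ring is closed and the two contacts have become ring bonds. The lengths and bond orders of the same two bonds are again the quantities to read, along with the energy of the closed ring relative to the two partners in their complex. In the computed path, at 100% of the stretch of the path in which the bonds change the electronic energy at B3LYP-D3(BJ)/def2-SVP in the gas phase is 51.9 kcal/mol below the complex of the two partners, with C2-C6 at 1.62 Å (bond order 0.95), N7-C8 at 1.45 Å (1.05).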